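`CC(C)Oc1ccccc1-[c:3]1[n:5][n:4][n:2](C)[n:7]1`

Look at what hangs on the labelled atoms of the drawing. C3 carries a benzene ring, and on the benzene carbon right next to the point of attachment sits an isopropoxy group, joined through its oxygen. N2 carries a methyl group. N4, N5 and N7 carry no group at all. The step as drawn is `CC(C)Oc1ccccc1-[c:3]1[n:5][n:4][n:2](C)[n:7]1>>CC(C)Oc1ccccc1[C:3]#[N+:7][N-:2]C.[N:5]#[N:4]`. The step drawn here, read from left to right, is a loss of dinitrogen from a 2,5-disubstituted tetrazole to a nitrile imine.

Now walk round the tetrazole the way you would on a drawing. It is a five-membered ring of one carbon and four nitrogens. Starting from the carbon, C3 is bonded to N5, N5 to N4, N4 to N2, N2 to N7, and N7 back to C3. The methyl-bearing nitrogen therefore sits between N4 and N7, and N7 is the ring nitrogen that touches both C3 and N2. The oxygen of the isopropoxy group stands three bonds away from C3 and has no bond to the tetrazole ring.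

The left side is a single molecule, the right side two, and no reagent comes in. Two bonds break: C3-N5 and N2-N4. These are the two ring bonds that tie the N4 and N5 pair to the rest of the ring, one at each end of the pair. Cut both and the pair leaves as dinitrogen, `[N:5]#[N:4]`, with N4-N5 drawn as a triple bond.

What stays behind is an open chain, `C[N-:2][N+:7]#[C:3]c1ccccc1OC(C)C`: the benzene ring on C3, then N7, then N2 with its methyl group. C3-N7 is drawn there as a triple bond, N7 bears a formal plus charge and N2 a formal minus charge. C3 has three neighbours in the tetrazole and two in the open chain: the benzene carbon and N7. N2 likewise goes from three neighbours to two: the methyl carbon and N7. No new connection is made anywhere, since the atoms of C3-N7 and of N4-N5 were already bonded in the ring, and N2 stays bonded to N7. How far have C3-N5 and N2-N4 gone at the saddle point?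

How far a bond has come means the share that it has made of its change in Wiberg bond order between the path's two ends; energies are electronic, at B3LYP-D3(BJ)/def2-SVP, in the gas phase, counted from the minimum at the reactant end of the path. The barrier comes to 41.5 kcal/mol, the reaction energy to +20.4 kcal/mol. The saddle point in numbers: C3-N5 1.82 Å (bond order 0.52) and N2-N4 2.10 Å (bond order 0.36). The 215 steps of its class, computed alike, have a median of 68% for how far the two breaking bonds have come at the saddle point, and eight of ten lie between 67% and 70%; here it is 67% on the mean: this step lies at the lower edge of that span, within a point of its end. Cut in two at their median reaction energy, +18.9 kcal/mol, these steps stand so: the less uphill half has its saddle points at a median of 68%, the other half at 68%: within a point of each other: in this class the two halves do not part; this step is of the more uphill half. Three classes, computed alike and ordered by their median reaction energies, each with that median and, behind it, the median of how far the bonds have come at its saddle points: 208 steps of the kind a retro-Diels-Alder loss of dinitrogen from the bicyclic adduct of an azine and an alkene: -35.3 kcal/mol, 39%; 91 steps of the kind a [4+2] cycloaddition of an alpha-oxoketene with a carbonyl compound to a 1,3-dioxin-4-one: -23.1 kcal/mol, 24%; this step's own class, 215 steps: +18.9 kcal/mol, 68%. A next step of this step's class has 2 points to allow for around the class's median: eight of ten or more of its steps keep within that.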